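I begin with the bonds: in `c1coc(C/[C:9](=[O+:7]/[O-:6])[CH2:3]c2ccco2)c1>>c1coc(C/[C:9]([O:7][OH:6])=[CH:3]\c2ccco2)c1`, H3-O6 forms and H3-C3 breaks. C3-C9 rises to a double bond. C9-O7 drops to a single bond. I read the rest off the drawing. C3 carries H3 and a furan ring. C9 is bonded to C3 and O7, and O7 is bonded to O6. O7 bears the formal positive charge and O6 the formal negative charge. In the drawn product, O6 carries the former H3 and both charges are gone.

As drawn, from left to right, this step is a 1,4-shift of a hydrogen from the syn alkyl group of a carbonyl oxide to its end oxygen.

Now my questions. How high is the barrier? Which kind of energy am I quoting? How does the number move from one kind to the next? From which point do I count? I settle the convention now: barriers are counted from the reactant at its lowest located minimum; unless something else is named they are given in electronic energy, in the gas phase, at ωB97M-V/def2-TZVP//B3LYP-D3(BJ)/def2-SVP.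

I start with the bare figure. This step has a 15.2 kcal/mol barrier in electronic energy above the reactant at its lowest located minimum at ωB97M-V/def2-TZVP//B3LYP-D3(BJ)/def2-SVP in the gas phase.

Zero-point energy is my next term. With it, the calculation places the step at a 12.5 kcal/mol barrier in electronic energy with zero-point energy above the reactant at its lowest located minimum at ωB97M-V/def2-TZVP//B3LYP-D3(BJ)/def2-SVP in the gas phase. I also note the shift: going from electronic energy to electronic energy with zero-point energy at B3LYP-D3(BJ)/def2-SVP in the gas phase lowers the barrier, counted from the reactant at its lowest located minimum, by 2.7 kcal/mol.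

Activation has a heat term as well: the heat taken up at constant pressure in passing from the reactant to the saddle point. For this step I write down a 12.3 kcal/mol barrier in enthalpy above the reactant at its lowest located minimum at ωB97M-V/def2-TZVP//B3LYP-D3(BJ)/def2-SVP in the gas phase. The matching shift is plain: going from electronic energy to enthalpy at B3LYP-D3(BJ)/def2-SVP in the gas phase lowers the barrier, counted from the reactant at its lowest located minimum, by 2.9 kcal/mol.

I move on to free energy. The harmonic treatment gives a 12.1 kcal/mol barrier in free energy (harmonic, 1 atm) above the reactant at its lowest located minimum at ωB97M-V/def2-TZVP//B3LYP-D3(BJ)/def2-SVP in the gas phase.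

Now the low modes. Treating them differently gives a 12.5 kcal/mol barrier in free energy (low modes after Grimme, 1 atm) above the reactant at its lowest located minimum at ωB97M-V/def2-TZVP//B3LYP-D3(BJ)/def2-SVP in the gas phase.

The standard state is the last variable of this kind. Harmonic modes give a 12.1 kcal/mol barrier in free energy (harmonic, 1 M) above the reactant at its lowest located minimum at ωB97M-V/def2-TZVP//B3LYP-D3(BJ)/def2-SVP in the gas phase. The other treatment of the low modes gives a 12.5 kcal/mol barrier in free energy (low modes after Grimme, 1 M) above the reactant at its lowest located minimum at ωB97M-V/def2-TZVP//B3LYP-D3(BJ)/def2-SVP in the gas phase.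

I turn to the starting point. One molecule reacts here, and the minimum at the reactant end of the path is a zero of its own. Counted from there, I have a 14.6 kcal/mol barrier in electronic energy above the minimum at the reactant end of the path at ωB97M-V/def2-TZVP//B3LYP-D3(BJ)/def2-SVP in the gas phase.

Where does the step lead? It ends at `OO/C(=C/c1ccco1)Cc1ccco1`.

The step has a reaction energy of -19.4 kcal/mol in electronic energy between the minima at the two ends of the path at B3LYP-D3(BJ)/def2-SVP in the gas phase.

It has a reaction energy of -19.6 kcal/mol in electronic energy between the minima at the two ends of the path at ωB97M-V/def2-TZVP//B3LYP-D3(BJ)/def2-SVP in the gas phase.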